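In the reaction `[CH2:3]=[CH:8][CH:7]=[CH2:9].Brc1ccc(C[CH:6]=[O:5])cc1>>Brc1ccc(C[C@@H:6]2[CH2:3][CH:8]=[CH:7][CH2:9][O:5]2)cc1`, the carbonyl carbon C6 of the aldehyde carries one hydrogen and a methylene group. That methylene group joins a benzene ring with a bromine atom opposite the point of attachment. The oxygen O5 carries nothing but its double bond to C6. In the diene, the four carbons C3, C8, C7 and C9 form a chain with no substituent at all, and C3 and C9 are methylene ends.

The step drawn here, read from left to right, is a hetero-Diels-Alder reaction of a diene with a heterodienophile.

Which bonds must change? Two bonds form, C3-C6 and C9-O5. C6-O5 drops to a single bond, C3-C8 and C7-C9 drop to single bonds, and C8-C7 rises to a double bond. The product is a six-membered ring of C6, C3, C8, C7, C9 and O5, with the bromine-bearing benzylic group on C6. At the transition state the reacting atoms form a ring of six atoms, in the endo arrangement.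

How high should the barrier be, and how much energy should the step give back? The forecaster judged that the carbon-oxygen double bond would be a reluctant partner for a diene. It reasoned that the benzylic substituent would do little to ease the step. The forecaster argued that the unsubstituted diene would give no electronic push. The forecaster concluded that the barrier would be typical of a plain aldehyde with no catalyst. It reasoned that trading two pi bonds for two new sigma bonds would make the step run downhill. It thought that the lost conjugation of the diene would temper that gain.

How high is the barrier in the calculation? The setting, unless another is named: electronic energy, ωB97M-V/def2-TZVP//B3LYP-D3(BJ)/def2-SVP, the gas phase, with a barrier measured from the separated molecules. The climb to the saddle point is a 23.8 kcal/mol barrier above the separated molecules, in electronic energy at ωB97M-V/def2-TZVP//B3LYP-D3(BJ)/def2-SVP in the gas phase. The blind forecast of 31.0 kcal/mol for the barrier in electronic energy above the separated molecules at ωB97M-V/def2-TZVP//B3LYP-D3(BJ)/def2-SVP in the gas phase was 7.2 kcal/mol too high.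

Does that number depend on where the count begins? Starting from the complex of the two partners, the calculation reports a 26.5 kcal/mol barrier above the complex of the two partners, in electronic energy at ωB97M-V/def2-TZVP//B3LYP-D3(BJ)/def2-SVP in the gas phase.

How far apart do the two zeros lie at the level that made the structures? Counted from the complex of the two partners the barrier in electronic energy at B3LYP-D3(BJ)/def2-SVP in the gas phase is 4.4 kcal/mol higher than counted from the separated molecules. The depth of the complex is no sharp number here: in a double-zeta basis close partners borrow each other's basis functions, and that lowers both the complex and the transition state by a few kcal/mol against the separated molecules.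

What do other levels make of the same saddle point? Keeping the structures of the saddle point and of the minima on both sides as B3LYP-D3(BJ)/def2-SVP gave them, the barrier in electronic energy above the separated molecules in the gas phase is 17.4 kcal/mol at B3LYP-D3(BJ)/def2-SVP, 18.7 kcal/mol at PBE0-D3(BJ)/def2-TZVP, 20.7 kcal/mol at ωB97X-D/def2-SVP and 23.8 kcal/mol at ωB97M-V/def2-TZVP. Two of these levels can be set singly against the level of the geometry. First, set against B3LYP-D3(BJ)/def2-SVP, PBE0-D3(BJ)/def2-TZVP//B3LYP-D3(BJ)/def2-SVP raises the barrier, counted from the separated molecules, by 1.3 kcal/mol; both barriers are in electronic energy in the gas phase. Next, set against B3LYP-D3(BJ)/def2-SVP, ωB97X-D/def2-SVP//B3LYP-D3(BJ)/def2-SVP raises the barrier, counted from the separated molecules, by 3.3 kcal/mol; both barriers are in electronic energy in the gas phase.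

Where does the step lead? The calculation gives a reaction energy of -28.8 kcal/mol between the separate, relaxed molecules of the two sides, in electronic energy at ωB97M-V/def2-TZVP//B3LYP-D3(BJ)/def2-SVP in the gas phase. The blind forecast of -24.0 kcal/mol for the reaction energy in electronic energy between the separate, relaxed molecules of the two sides at ωB97M-V/def2-TZVP//B3LYP-D3(BJ)/def2-SVP in the gas phase was 4.8 kcal/mol too high. The step has a reaction energy of -20.9 kcal/mol between the minima at the two ends of the path, in electronic energy at ωB97M-V/def2-TZVP//B3LYP-D3(BJ)/def2-SVP in the gas phase. The path shows a reaction energy of -19.2 kcal/mol between the minima at the two ends of the path, in electronic energy at B3LYP-D3(BJ)/def2-SVP in the gas phase.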